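`Br/[CH:1]=[CH:3]/[CH:9]=[CH2:7].O=C1NC(=O)[CH:5]=[CH:8]1`

The question is what the group on C1 of the diene does to its exo cycloaddition with `O=C1C=CC(=O)N1`, comparing bromo with methyl.

The bromo member is drawn as `Br/[CH:1]=[CH:3]/[CH:9]=[CH2:7].O=C1NC(=O)[CH:5]=[CH:8]1>>O=C1NC(=O)[C@@H:5]2[C@@H:1](Br)[CH:3]=[CH:9][CH2:7][C@H:8]12`, and the methyl member as `C/[CH:1]=[CH:3]/[CH:9]=[CH2:7].O=C1NC(=O)[CH:5]=[CH:8]1>>C[C@@H:1]1[CH:3]=[CH:9][CH2:7][C@H:8]2C(=O)NC(=O)[C@@H:5]12`. The varied group sits directly on C1, an atom that gains a bond. The other end of the diene, C7, is a plain methylene end. On the dienophile, C5 and C8 each stand next to a carbonyl carbon of the ring. Two bonds form, C7-C8 and C1-C5. In the drawn products, C3-C9 rises to a double bond, while C7-C9, C3-C1 and C8-C5 each drop to a single bond.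

The forecaster reasoned that a methyl group on C1 would act as a donor. That group should raise the diene's highest occupied orbital and narrow the gap to the dienophile's empty orbital. Bromine's lone pairs were expected to donate only weakly. Its inductive pull should lower the occupied orbital and leave the diene mildly deactivated. The forecaster concluded that the methyl diene would have the lower barrier; it also guessed the size of the gap.

The setting, unless another is named: electronic energy, ωB97M-V/def2-TZVP//B3LYP-D3(BJ)/def2-SVP, the gas phase, with a barrier measured from the separated molecules. On the order of the two members, the blind forecast that the methyl member would have the lower barrier holds: the barrier in electronic energy above the separated molecules at ωB97M-V/def2-TZVP//B3LYP-D3(BJ)/def2-SVP in the gas phase for the methyl member, 13.5 kcal/mol, is lower than that for the bromo member, 16.4 kcal/mol. The size of the gap: the blind forecast of 2.0 kcal/mol for the gap by which the methyl member would lie below the other, both barriers taken in electronic energy above the separated molecules at ωB97M-V/def2-TZVP//B3LYP-D3(BJ)/def2-SVP in the gas phase, came out 0.9 kcal/mol too small, which counts as a hit. The barrier in electronic energy above the separated molecules at ωB97M-V/def2-TZVP//B3LYP-D3(BJ)/def2-SVP in the gas phase of the bromo member lies 2.9 kcal/mol above that of the methyl member.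

Now the transition state of each member. The varied group stands on C1. The next bond to ask about is C1-C5, and then C7-C8 at the methylene end. In the optimised structures, C1-C5 at the transition state of the methyl member, 2.36 Å, is longer than C7-C8, 2.20 Å. Turning to the bromo member, C7-C8 at the transition state of the bromo member, 2.19 Å, is shorter than C1-C5, 2.35 Å. Bond orders are Wiberg bond orders in the IAO basis, at B3LYP-D3(BJ)/def2-SVP. Across the pair, the two members are about the same in the C7-C8 distance, the C1-C5 distance, the mean share of their change in bond order that the two forming bonds have made and the synchronicity, all at the transition state. On the position along the path, the transition state is early in both members.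

At the end of the step stand the products, `O=C1NC(=O)[C@H]2CC=C[C@H](Br)[C@@H]12` for bromo and `C[C@@H]1C=CC[C@H]2C(=O)NC(=O)[C@@H]12` for methyl. For these, the reaction energy in electronic energy between the separate, relaxed molecules of the two sides at ωB97M-V/def2-TZVP//B3LYP-D3(BJ)/def2-SVP in the gas phase for the methyl member, -46.9 kcal/mol, is higher than that for the bromo member, -51.2 kcal/mol. Last, for the level that supplied the geometries, the barrier in electronic energy above the separated molecules at B3LYP-D3(BJ)/def2-SVP in the gas phase for the methyl member, 6.4 kcal/mol, is lower than that for the bromo member, 9.5 kcal/mol.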